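What sits on the reacting atoms? The step as drawn is `C[C@H](c1ccccc1Cl)[CH:1]=[O+:4][BH-:6](C)C>>C[C@H](c1ccccc1Cl)[CH2:1][O:4][B:6](C)C`. On the left, B6 carries two methyl groups, H6 and O4, and has a formal negative charge. O4 has a formal positive charge and a double bond to C1. C1 carries one hydrogen and a carbon bearing a methyl group and the ortho-chlorophenyl ring.

The step drawn here, read from left to right, is a hydride shift from boron to carbon in the Lewis adduct of a borane and a carbonyl compound.

Which bonds must change? H6-C1 forms, B6-H6 breaks, and C1-O4 drops to a single bond.

What might one guess from this alone? The forecaster reasoned that the hydrogen on the negatively charged boron would be hydridic and that C1 would be strongly electrophilic. It reasoned that the boron-oxygen contact kept the two close, so no approach cost would remain. The only resistance was expected from the acute angles of the transition state and the partial loss of the carbon-oxygen pi bond. The two methyl groups should push electron density onto the hydride and ease its release. The ring and the methyl-bearing carbon should act mainly as spectators. For the energy of the whole step, the forecaster reasoned that a charge-separated adduct with a weak boron-hydrogen bond would give way to a neutral molecule with strong carbon-hydrogen and boron-oxygen bonds. It also argued that trading a pi bond for a carbon-hydrogen sigma bond would be favourable.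

Before any energy can be quoted, the convention has to be named: the level is ωB97M-V/def2-TZVP//B3LYP-D3(BJ)/def2-SVP in the gas phase and the energies are given in electronic energy, unless something else is named; a barrier is counted from the reactant at its lowest located minimum.

So how high is the saddle point? The calculation gives a barrier of 11.8 kcal/mol in electronic energy above the reactant at its lowest located minimum at ωB97M-V/def2-TZVP//B3LYP-D3(BJ)/def2-SVP in the gas phase.

The blind forecast of 9.0 kcal/mol for the barrier in electronic energy above the reactant at its lowest located minimum at ωB97M-V/def2-TZVP//B3LYP-D3(BJ)/def2-SVP in the gas phase was 2.8 kcal/mol too low.

Is that bare figure the one to quote, though? What does the vibrational zero point do? It leaves a barrier of 11.2 kcal/mol in electronic energy with zero-point energy above the reactant at its lowest located minimum at ωB97M-V/def2-TZVP//B3LYP-D3(BJ)/def2-SVP in the gas phase.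

The enthalpy of activation is the heat content of the saddle point minus that of the reactant, with the thermal energy of motion included. Counted that way, the step has a barrier of 10.9 kcal/mol in enthalpy above the reactant at its lowest located minimum at ωB97M-V/def2-TZVP//B3LYP-D3(BJ)/def2-SVP in the gas phase. Going from electronic energy to enthalpy at B3LYP-D3(BJ)/def2-SVP in the gas phase moves the barrier, counted from the reactant at its lowest located minimum, by 0.9 kcal/mol, which counts as about the same.

And the free energy? The harmonic treatment brings a barrier of 11.7 kcal/mol in free energy (harmonic, 1 atm) above the reactant at its lowest located minimum at ωB97M-V/def2-TZVP//B3LYP-D3(BJ)/def2-SVP in the gas phase. Does the standard state matter? The computed value is a barrier of 11.7 kcal/mol in free energy (harmonic, 1 M) above the reactant at its lowest located minimum at ωB97M-V/def2-TZVP//B3LYP-D3(BJ)/def2-SVP in the gas phase.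

What of the low modes? Their treatment yields a barrier of 11.5 kcal/mol in free energy (low modes after Grimme, 1 atm) above the reactant at its lowest located minimum at ωB97M-V/def2-TZVP//B3LYP-D3(BJ)/def2-SVP in the gas phase. Going from electronic energy to free energy (low modes after Grimme, 1 atm) at B3LYP-D3(BJ)/def2-SVP in the gas phase moves the barrier, counted from the reactant at its lowest located minimum, by 0.4 kcal/mol, which counts as about the same. With the other standard state, there is a barrier of 11.5 kcal/mol in free energy (low modes after Grimme, 1 M) above the reactant at its lowest located minimum at ωB97M-V/def2-TZVP//B3LYP-D3(BJ)/def2-SVP in the gas phase.

One more thing has to be asked: where did each count begin? So far, every count began at the reactant at its lowest located minimum. The minimum at the reactant end of the path is a starting point of its own. Counted from there, the step shows a barrier of 8.3 kcal/mol in electronic energy above the minimum at the reactant end of the path at ωB97M-V/def2-TZVP//B3LYP-D3(BJ)/def2-SVP in the gas phase.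

Where does the step lead? The path ends in a reaction energy in electronic energy between the minima at the two ends of the path at ωB97M-V/def2-TZVP//B3LYP-D3(BJ)/def2-SVP in the gas phase that comes to -51.2 kcal/mol. It also has a reaction energy in electronic energy between the minima at the two ends of the path at B3LYP-D3(BJ)/def2-SVP in the gas phase that comes to -51.0 kcal/mol. The two sides show a reaction energy in electronic energy between the separate, relaxed molecules of the two sides at ωB97M-V/def2-TZVP//B3LYP-D3(BJ)/def2-SVP in the gas phase that comes to -47.7 kcal/mol.

The blind forecast of -36.0 kcal/mol for the reaction energy in electronic energy between the separate, relaxed molecules of the two sides at ωB97M-V/def2-TZVP//B3LYP-D3(BJ)/def2-SVP in the gas phase was 11.7 kcal/mol too high.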